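In the reaction `CC(C)(C)[N+:9](=[CH2:5])[O-:8].Br[C:4]#[CH:3]>>CC(C)(C)[N:9]1[CH2:5][CH:3]=[C:4](Br)[O:8]1`, a tert-butyl group sits on N9 of the nitrone `[CH2:5]=[N+:9]([O-:8])C(C)(C)C`, and N9 is also bonded to the oxygen O8 and to the methylene end C5. N9 bears a formal positive charge and O8 a formal negative charge. In the alkyne `[CH:3]#[C:4]Br`, a bromine atom sits on C4 and a hydrogen on C3. As drawn, from left to right, this step is a 1,3-dipolar cycloaddition of a nitrone to an alkyne. The product `CC(C)(C)[N:9]1[CH2:5][CH:3]=[C:4](Br)[O:8]1` carries no formal charge and contains a ring of five atoms, made up of one oxygen, one nitrogen and three carbons. Two bonds are new on the product side. C5-C3 forms, joining the methylene end of the nitrone to the alkyne carbon that bears hydrogen. O8-C4 forms, joining the nitrone oxygen to the alkyne carbon that bears bromine. C5-N9 drops to a single bond. C3-C4, a triple bond in the alkyne, is a double bond in the product. C5 is now a ring methylene group between N9 and C3. The ring double bond has a hydrogen on C3, and C4 bears both the bromine atom and O8.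
A reaction energy is the difference between the separate, relaxed molecules of the two sides; electronic energies in the gas phase are used throughout; both levels are run on one set of geometries, from B3LYP-D3(BJ)/def2-SVP. From B3LYP-D3(BJ)/def2-SVP to B3LYP-D3(BJ)/def2-TZVP this step's reaction energy goes from -53.2 kcal/mol to -47.4 kcal/mol, a shift of +5.8 kcal/mol. Among the 416 steps counted for this class, the shift has a median of +7.6 kcal/mol, eight of ten from +6.4 kcal/mol to +8.9 kcal/mol; this step is among those counted and lies under that span. With a further step of this class in hand, add 7.6 kcal/mol to the value at B3LYP-D3(BJ)/def2-SVP, and the result estimates that step's reaction energy at B3LYP-D3(BJ)/def2-TZVP, usually to within 1.3 kcal/mol, that span's farthest reach from its median; it is the shift's spread that the margin measures: how near either level comes to the true value is another matter. On this step: -53.2 kcal/mol plus 7.6 kcal/mol gives -45.6 kcal/mol; at B3LYP-D3(BJ)/def2-TZVP the calculation gives -47.4 kcal/mol, a gap of 1.8 kcal/mol, outside the margin.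

How often such an estimate holds was counted on some computed cases of the class; for further cases it may hold less often.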